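The ethyl member: `CC[N:6]([SiH3:7])[C:5](C)=[O:9]>>CC/[N:6]=[C:5](\C)[O:9][SiH3:7]`. The 3-pyridyl member: `C[C:5](=[O:9])[N:6](c1cccnc1)[SiH3:7]>>C/[C:5]([O:9][SiH3:7])=[N:6]\c1cccnc1`. As drawn, from left to right, either reaction is a 1,3-shift of a silyl group from nitrogen to oxygen.

The single change between the two structures is the group on N6: an ethyl group in the ethyl member, a 3-pyridyl group in the 3-pyridyl member. Each reactant is an acetamide: C5 carries a methyl group and a double bond to O9, and N6 carries the silyl group, Si7, plus the varied group. The reacting atoms are Si7, N6, C5 and O9 in both reactions. Si7-O9 forms and Si7-N6 breaks; N6-C5 rises to a double bond and C5-O9 drops to a single bond. The varied group is bonded directly to N6, an atom that loses its bond to Si7. In the ethyl member, N6 holds a methylene carbon, which ends in a methyl group. In the 3-pyridyl member, N6 holds a ring carbon. That ring has six atoms, one of them nitrogen, with one carbon between the nitrogen and the point of attachment. The ring nitrogen takes no part in the bond changes as drawn. Each product is a silyl imidate: C5 keeps its methyl group and has a double bond to N6 and a single bond to O9, O9 carries the silyl group, and N6 keeps the varied group.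

No structure is optimised anew in the solvent model: the geometries are the gas-phase ones; the two barriers have the same kind of zero: the reactant at its lowest located minimum; two barriers that lie 1.0 kcal/mol or less apart count as too close to call; electronic energy and the level B3LYP-D3(BJ)/def2-SVP apply to every barrier here. For the ethyl member the barrier in the gas phase is 13.6 kcal/mol, for the 3-pyridyl member it is 12.0 kcal/mol; the 3-pyridyl member's is the lower by 1.6 kcal/mol. In a conductor-like polarizable continuum model of toluene the barrier is 13.7 kcal/mol for the ethyl member and 12.2 kcal/mol for the 3-pyridyl member: the two lie 1.5 kcal/mol apart, and the 3-pyridyl member has the lower barrier. The ethyl member's barrier moves by +0.1 kcal/mol from the gas phase to the conductor-like model of toluene, the 3-pyridyl member's by +0.2 kcal/mol; the gap, the 3-pyridyl member's barrier less the ethyl member's, goes from -1.6 kcal/mol to -1.5 kcal/mol: a move of 0.1 kcal/mol. Across 244 counted pairs of 171 reactions in this class, the same change of medium moves a barrier by 0.4 kcal/mol in the median and a pair's gap by 0.1 kcal/mol, sizes without sign; eight of ten gaps move by 0.3 kcal/mol or less; 162 of the pairs have a gap that is called in the gas phase: in the conductor-like model of toluene the order is kept in 155 of these, turned round in none and too close to call in 7; the count takes in this pair too. With a further pair of the class in view, carry the gap over from the gas phase to the conductor-like model of toluene unchanged and allow 0.3 kcal/mol, which covers eight cases of ten; a single barrier is another matter: its median move, 0.4 kcal/mol, is at least twice the gap's, 0.1 kcal/mol; these numbers leave aside how near the continuum model comes to the truth. For this pair the gap's move is 0.1 kcal/mol: within the 0.3 kcal/mol that covers eight cases of ten; and the order stands: the lower barrier is the 3-pyridyl member's in the gas phase and in the conductor-like model of toluene.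

How often such an estimate holds was counted on some computed cases of the class; for further cases it may hold less often.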